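Notes to self: azide plus alkene, one group changed. As drawn: `COC(=O)[N:6]=[N+:9]=[N-:4].C[CH:3]=[CH2:8]>>COC(=O)[N:6]1[N:9]=[N:4][C@H:3](C)[CH2:8]1`. The azide `COC(=O)[N:6]=[N+:9]=[N-:4]` carries an ester group on N6, N4 is its terminal nitrogen, and N9 sits between them. The alkene `[CH2:8]=[CH:3]C` has a methyl group on C3 and a bare methylene end at C8. The azide stays the same in the second member, whose alkene is `[CH2:8]=[CH:3]OC(C)=O`: an acetoxy group replaces the methyl group on C3. That puts the change directly on an atom that gains a bond. Two bonds form, N6-C8 and N4-C3. Each of N6-N9 and C8-C3 drops to a single bond.

The forecaster reasoned that the ester group would drain electron density from the azide. It reasoned that the barrier would then hang on how well the alkene could push electrons into the azide. The forecaster judged that the acetoxy oxygen would donate through its lone pair. It thought the terminal alkene carbon would end up more nucleophilic with acetoxy than with methyl. It expected the acetoxy member to have the lower barrier, and it guessed a size for the gap.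

Unless the sentence names something else, read every energy as electronic energy at ωB97M-V/def2-TZVP on geometries from B3LYP-D3(BJ)/def2-SVP in the gas phase and every barrier as measured from the separated molecules. The blind forecast that the acetoxy member would have the lower barrier does not hold: the barrier in electronic energy above the separated molecules at ωB97M-V/def2-TZVP//B3LYP-D3(BJ)/def2-SVP in the gas phase for the methyl member, 21.1 kcal/mol, is lower than that for the acetoxy member, 23.3 kcal/mol. As for the size, the blind forecast of 3.0 kcal/mol for the gap by which the acetoxy member would lie below the other, both barriers taken in electronic energy above the separated molecules at ωB97M-V/def2-TZVP//B3LYP-D3(BJ)/def2-SVP in the gas phase, came out 5.2 kcal/mol too large. Stated from one member to the other, the barrier in electronic energy above the separated molecules at ωB97M-V/def2-TZVP//B3LYP-D3(BJ)/def2-SVP in the gas phase of the acetoxy member lies 2.2 kcal/mol above that of the methyl member.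

The acetoxy product is `COC(=O)N1C[C@H](OC(C)=O)N=N1` and the methyl one is `COC(=O)N1C[C@@H](C)N=N1`, each a five-membered ring. At that end of the step, the reaction energy in electronic energy between the separate, relaxed molecules of the two sides at ωB97M-V/def2-TZVP//B3LYP-D3(BJ)/def2-SVP in the gas phase for the acetoxy member, -30.7 kcal/mol, is higher than that for the methyl member, -32.2 kcal/mol.

Now the transition states, where the reacting atoms form a ring of five atoms in each member. By bond order is meant the Wiberg bond order in the IAO basis, at B3LYP-D3(BJ)/def2-SVP. The transition state is early in both members. The changed group stands on C3. The bond to look at next is N4-C3. The two members are about the same in the N4-C3 distance, the mean share of their change in bond order that the two forming bonds have made and the synchronicity, all at the transition state. The other new bond is N6-C8, on the methylene end. For this bond, N6-C8 at the transition state of the methyl member, 2.17 Å, is longer than that bond at the transition state of the acetoxy member, 2.10 Å. Within the methyl member, N6-C8 at the transition state of the methyl member, 2.17 Å, and N4-C3, 2.15 Å, are about the same. Within the acetoxy member, N4-C3 at the transition state of the acetoxy member, 2.18 Å, is longer than N6-C8, 2.10 Å. At the transition state of the acetoxy member, N6-C8 and N4-C3 are about equally far along.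

Does the N6-C8 distance at the transition state go along with the barrier here?

In this pair the lower barrier in electronic energy above the separated molecules at ωB97M-V/def2-TZVP//B3LYP-D3(BJ)/def2-SVP in the gas phase goes with the longer N6-C8 distance at the transition state.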